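`[H]/[O+:9]=[C-:4]\[CH2:3][C:7](=O)NO`

C7-C4 and C7-C3 are the two bonds to settle in `[H]/[O+:9]=[C-:4]\[CH2:3][C:7](=O)NO>>O=[C:7](NO)[C:4]([OH:9])=[CH2:3]`. A class here gathers steps in which the same bonds change; in this step a carbon-carbon bond forms, a carbon-carbon bond breaks, a carbon-carbon single bond becomes a double bond and a carbon-oxygen double bond becomes a single bond; its fellow members are steps that start from one molecule, from a public data set, recomputed here. The sorting looks at the changing bonds and at which of them share an atom, at nothing beyond in the molecule; the members hold up to 10 non-hydrogen atoms.

What is the reactant? Its chain runs from O9 through C4 and C3 to C7. O9 carries a hydrogen, a formal positive charge and a double bond to C4. C4 carries the formal negative charge and has two neighbours, O9 and C3. C3 is a methylene group. C7 is the carbonyl carbon of an amide whose nitrogen bears a hydroxy group.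

Which bonds change around C4? C7-C3 breaks and C7-C4 forms in the same step, which places the amide group on C4. C4-O9 drops to a single bond, and C4-C3 rises to a double bond. At the saddle point C3, C4 and C7 form a three-membered ring, and O9 lies outside it.

What is new in the product? It has no formal charges. C4 bears a hydroxy group and the amide carbon C7, and C3 is a terminal methylene group.

The two barriers told here count from the minimum at the reactant end of the path; in this class one molecule passes through the saddle point; all at B3LYP-D3(BJ)/def2-SVP in the gas phase, the geometries and harmonic frequencies too. No vibration is ever at rest; what all of them keep at absolute zero is the zero-point energy, and its change enters the barrier. This step's barrier goes from 25.7 kcal/mol in electronic energy to 25.2 kcal/mol with zero-point energy: by -0.5 kcal/mol. In the 46 steps counted for this class the median correction is -1.1 kcal/mol, four in five from -1.9 kcal/mol to -0.7 kcal/mol; this step's correction lies over that range. With 1.1 kcal/mol taken off, the electronic barrier met the barrier with zero-point energy within 0.8 kcal/mol in at least four of five counted steps; the same serves for a further step of the class. Applied here the rule yields 24.6 kcal/mol, the calculation 25.2 kcal/mol; that leaves 0.6 kcal/mol, which is inside the margin; the margin is the greater distance from the median to an end of the range, so a step past the end nearer the median may still fall inside it.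

How often such an estimate holds was counted on some computed cases of the class; for further cases it may hold less often.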